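`CS[C:5]1=[C:6](C)[C@:11]2(Cl)[C:3](=O)[O:1][C@H:8]1[CH:10]=[CH:9]2`

The question is how high the barrier of the step below stands, and which number the word barrier names. In the reactant, C11 carries chlorine and is bonded to the carbonyl carbon C3, to C6 and to C9. C8 carries one hydrogen and the ring oxygen O1, and its carbon neighbours are C5 and C10. C5 bears a methylthio group, C6 bears a methyl group, and C5 and C6 share a double bond, as do C9 and C10. The step as drawn is `CS[C:5]1=[C:6](C)[C@:11]2(Cl)[C:3](=O)[O:1][C@H:8]1[CH:10]=[CH:9]2>>O=[C:3]=[O:1].CS[c:5]1[cH:8][cH:10][cH:9][c:11](Cl)[c:6]1C`. As drawn, from left to right, this step is a retro-Diels-Alder loss of carbon dioxide from the bicyclic adduct of a 2-pyrone and an alkyne. Two bonds break, C11-C3 and C8-O1. C3 and O1 leave as carbon dioxide, and C5, C6, C11, C9, C10 and C8 make up the benzene ring of the product.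

The forecaster expected C11-C3 to stretch first. It reasoned that chlorine on C11 and the alkene at C6 would stabilise that centre. It reasoned that the sulfur on C5 would then ease the departure of O1. The forecaster thought that the benzene ring taking shape would ease the climb as well. The forecaster reasoned that this new ring and the carbon dioxide would each add to the energy released.

Unless something else is named, an energy here is an electronic energy at ωB97M-V/def2-TZVP on geometries from B3LYP-D3(BJ)/def2-SVP in the gas phase, and a barrier is counted from the reactant at its lowest located minimum. The calculation gives a barrier of 19.8 kcal/mol in electronic energy above the reactant at its lowest located minimum at ωB97M-V/def2-TZVP//B3LYP-D3(BJ)/def2-SVP in the gas phase. The blind forecast of 27.0 kcal/mol for the barrier in electronic energy above the reactant at its lowest located minimum at ωB97M-V/def2-TZVP//B3LYP-D3(BJ)/def2-SVP in the gas phase came out 7.2 kcal/mol too high.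

The same saddle point can be quoted in other kinds of energy. Zero-point energy brings a barrier of 18.0 kcal/mol in electronic energy with zero-point energy above the reactant at its lowest located minimum at ωB97M-V/def2-TZVP//B3LYP-D3(BJ)/def2-SVP in the gas phase. Enthalpy comes next, with a barrier of 18.2 kcal/mol in enthalpy above the reactant at its lowest located minimum at ωB97M-V/def2-TZVP//B3LYP-D3(BJ)/def2-SVP in the gas phase. The harmonic treatment of free energy yields a barrier of 17.7 kcal/mol in free energy (harmonic, 1 atm) above the reactant at its lowest located minimum at ωB97M-V/def2-TZVP//B3LYP-D3(BJ)/def2-SVP in the gas phase. The low-mode treatment yields a barrier of 17.8 kcal/mol in free energy (low modes after Grimme, 1 atm) above the reactant at its lowest located minimum at ωB97M-V/def2-TZVP//B3LYP-D3(BJ)/def2-SVP in the gas phase.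

A standard state is the reference at which a free energy is quoted: for dissolved species, a fixed molar concentration takes the place of a fixed gas pressure. On the molar footing, the harmonic treatment comes to a barrier of 17.7 kcal/mol in free energy (harmonic, 1 M) above the reactant at its lowest located minimum at ωB97M-V/def2-TZVP//B3LYP-D3(BJ)/def2-SVP in the gas phase. The low-mode treatment on that footing comes to a barrier of 17.8 kcal/mol in free energy (low modes after Grimme, 1 M) above the reactant at its lowest located minimum at ωB97M-V/def2-TZVP//B3LYP-D3(BJ)/def2-SVP in the gas phase.

Where does the step lead? The path has a reaction energy in electronic energy between the minima at the two ends of the path at B3LYP-D3(BJ)/def2-SVP in the gas phase that comes to -56.1 kcal/mol. The same path has a reaction energy in electronic energy between the minima at the two ends of the path at ωB97M-V/def2-TZVP//B3LYP-D3(BJ)/def2-SVP in the gas phase that comes to -50.0 kcal/mol. The separated species show a reaction energy in electronic energy between the separate, relaxed molecules of the two sides at ωB97M-V/def2-TZVP//B3LYP-D3(BJ)/def2-SVP in the gas phase that comes to -44.4 kcal/mol. On the energy of the whole step, the blind forecast of -58.0 kcal/mol for the reaction energy in electronic energy between the separate, relaxed molecules of the two sides at ωB97M-V/def2-TZVP//B3LYP-D3(BJ)/def2-SVP in the gas phase came out 13.6 kcal/mol too low.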